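`C=C[C:5]#[N+:1][O-:7].CO/[CH:3]=[CH:9]/C=O`

Five atoms make up the ring in which the bonds change: C5, N1 and O7 from one molecule, C3 and C9 from the other. The first molecule, `C=C[C:5]#[N+:1][O-:7]`, is a nitrile oxide. Its C5 is joined by a triple bond to N1, which carries a formal positive charge, and N1 is singly bonded to O7, which carries a formal negative charge. C5 bears one substituent, a vinyl group. The second molecule, `CO/[CH:3]=[CH:9]/C=O`, is an alkene drawn as the (E) isomer, with its double bond between C3 and C9. C3 bears a methoxy group and one hydrogen; C9 bears a formyl group and one hydrogen.

A new bond C5-C9 forms between the nitrile oxide carbon and the alkene carbon that bears the formyl group. A new bond O7-C3 forms between the nitrile oxide oxygen and the alkene carbon that bears the methoxy group. In the same step, C5-N1 drops to a double bond and C9-C3 drops to a single bond.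

The product, `C=C[C:5]1=[N:1][O:7][C@@H:3](OC)[C@@H:9]1C=O`, is an isoxazoline, a five-membered ring of three carbons, one nitrogen and one oxygen, and it carries no formal charges. Going round the ring, C5 is doubly bonded to N1, N1 is singly bonded to O7, O7 to C3, C3 to C9, and C9 back to C5. The vinyl group stays on C5, its own double bond untouched and attached directly to the ring's carbon-nitrogen double bond. The methoxy group stays on C3, so C3 holds two oxygens, O7 of the ring and the methoxy oxygen. The formyl group stays on C9, which stands between C3 and C5. C3 and C9 each keep their hydrogen, and each is a stereocentre in the product as drawn.

40 reactions that we have computed ourselves make up a card of this reaction's class: each, as drawn, a 1,3-dipolar cycloaddition of a nitrile oxide to an alkene, each with a path that joins its two ends; all of them pair a nitrile oxide with an (E)-1,2-disubstituted alkene, come from parent structures in which the group on the nitrile oxide's carbon and the (E) group on the beta carbon of the enal are varied, and have 9 to 11 non-hydrogen atoms in all. Energies are electronic energies at ωB97M-V/def2-TZVP//B3LYP-D3(BJ)/def2-SVP in the gas phase; a barrier counts from the separated molecules. The card's median barrier is 11.9 kcal/mol, and eight of ten of its barriers lie between 8.7 kcal/mol and 16.8 kcal/mol. The card's test on itself: each member is left out in turn and given the median of the others; the mean absolute error is 2.6 kcal/mol, and 45% of the estimates lie within two kcal/mol. Left out in its turn, this reaction is given 11.9 kcal/mol. The barrier from the calculation itself is 11.7 kcal/mol. That lies inside the span of the card's middle eight tenths. The estimate is 0.2 kcal/mol too high; this miss is smaller than the card's mean error, 2.6 kcal/mol. At the saddle point, for C5-C9 eight of ten of the card's reactions have 2.07 Å to 2.26 Å, the card estimates 2.17 Å, and the calculation gives 2.17 Å; for O7-C3 eight of ten of the card's reactions have 2.21 Å to 2.47 Å, the card estimates 2.35 Å, and the calculation gives 2.30 Å. The saddle point is early, judged by how far the bond changes have come.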